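How does this bicyclic compound lose its bridge, and how high is the barrier on the way?

Let's take it patiently and start with the groups on the reacting atoms in the step as drawn, `C[C:11]1=[CH:7][C@H:4]2[O:10][C:8](=O)[C@:5]1(C(F)(F)F)[CH:3]=[CH:6]2>>O=[C:8]=[O:10].C[c:11]1[c:5](C(F)(F)F)[cH:3][cH:6][cH:4][cH:7]1`. C5 carries the trifluoromethyl group and has no hydrogen; it is bonded to C8, C3 and C11. C8 is the carbonyl carbon of the bridge and is joined to O10, and O10 is bonded to C4. C4 bears one hydrogen and has C6 and C7 as neighbours. C11 carries the methyl group and stands next to C5. C11-C7 and C3-C6 are the two carbon-carbon double bonds of the drawing. Two bonds break, C5-C8 and C4-O10. C8 and O10 leave as carbon dioxide, along with the carbonyl oxygen on C8, and C3, C4, C5, C6, C7 and C11 remain as the benzene ring of the second product.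

As drawn, from left to right, this step is a retro-Diels-Alder loss of carbon dioxide from the bicyclic adduct of a 2-pyrone and an alkyne.

Now for what one would expect from these structures. The forecaster reasoned that the new benzene ring and the release of carbon dioxide would supply a very large driving force. It expected an early transition state from that. The forecaster guessed a figure for the barrier from the same gain. The forecaster argued that the bond to oxygen would be the weaker of the two. It reasoned that C5-C8 would be harder to stretch because the trifluoromethyl group on C5 would resist positive character at that center. The forecaster expected C4-O10 to change before C5-C8. It expected one continuous path with no intermediate.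

Now turn to the calculation. The level is B3LYP-D3(BJ)/def2-SVP in the gas phase and the energies are given in electronic energy, unless something else is named; a barrier is counted from the minimum at the reactant end of the path. The bond orders are of Wiberg's kind, in the IAO basis.

Where does the transition state lie? The transition state comes at 35% of the stretch of the path in which the bonds change. For C5-C8 and C4-O10, 35% into the stretch of the path in which the bonds change, the electronic energy at B3LYP-D3(BJ)/def2-SVP in the gas phase stands at 14.2 kcal/mol above the minimum at the reactant end of the path; C5-C8 is 1.79 Å long (bond order 0.62), C4-O10 is 1.91 Å long (0.45). On the position of that point, the blind forecast that the transition state would be early holds: judged by how far the bond changes have come, the transition state is early.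

Do C4-O10 and C5-C8 change one after the other? C4-O10 is further along than C5-C8 at the transition state. C4-O10 is half changed at 35% of the stretch of the path in which the bonds change; C5-C8 is half changed at 49% of that stretch. Concerning the sequence, the blind forecast that C4-O10 would change before C5-C8 along the path has the numbers leaning in its favor: they put C4-O10 ahead, though not by enough on every measure for a firm call.

How high is the barrier? The calculation gives a 19.0 kcal/mol barrier in electronic energy above the minimum at the reactant end of the path at ωB97M-V/def2-TZVP//B3LYP-D3(BJ)/def2-SVP in the gas phase. The path's own figure is a 14.2 kcal/mol barrier in electronic energy above the minimum at the reactant end of the path at B3LYP-D3(BJ)/def2-SVP in the gas phase. The blind forecast of 30.0 kcal/mol for the barrier in electronic energy above the minimum at the reactant end of the path at B3LYP-D3(BJ)/def2-SVP in the gas phase lies 15.8 kcal/mol over the calculated value.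

The blind forecast that the path would run in one stage holds: the path runs in one stage.

Then, for C5-C8 and C4-O10 again, 96% into the stretch of the path in which the bonds change, the electronic energy at B3LYP-D3(BJ)/def2-SVP in the gas phase stands at 22.9 kcal/mol below the minimum at the reactant end of the path; C5-C8 is 2.36 Å long (bond order 0.08), C4-O10 is 2.36 Å long (0.02). At 96% of that stretch the path is not yet at its end: the energy there lies 31.4 kcal/mol above the minimum at the product end of the path. The step has a -54.3 kcal/mol reaction energy in electronic energy between the minima at the two ends of the path at B3LYP-D3(BJ)/def2-SVP in the gas phase.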